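Which bonds change in this step, and what becomes of its barrier from one kind of calculation to the other?

Start with what the drawing shows: `C#[C:8][C:9](=[O:6])/[C:5](N)=N\C>>[O+:6]#[C-:9].C#[C:8]/[C:5](N)=N\C`. The ketone carbon C9, double-bonded to O6, stands between two carbon neighbours, C8 and C5. C8 is the inner carbon of a terminal alkyne. C5 carries an amino group and a double bond to a nitrogen that bears a methyl group.

In this step a carbon-carbon bond forms, two carbon-carbon bonds break and a carbon-oxygen double bond becomes a triple bond; the steps of its class, steps that start from one molecule, taken from two public data sets and computed anew, all share this pattern of bonds between the same elements. The class takes in which changing bonds share an atom and leaves out all else in a structure; in size the members go up to 10 non-hydrogen atoms.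

The reactant is a single open-chain molecule, and two molecules come out of it. C5-C9 breaks, C9-C8 breaks and C5-C8 forms, all in the same step. At the saddle point the three carbons C5, C8 and C9 form a ring, with O6 outside it. C9 and O6 depart as carbon monoxide, `[C-:9]#[O+:6]`, drawn with a triple bond between them, a formal negative charge on C9 and a formal positive charge on O6. The other product, `C#[C:8]/[C:5](N)=N\C`, is new in its C5-C8 bond: C5 now bears the ethynyl group directly, beside its amino group and its double bond to nitrogen.

Counted from the minimum at the reactant end of the path: electronic energies, gas phase, geometries from B3LYP-D3(BJ)/def2-SVP throughout. Between B3LYP/def2-SVP and B3LYP-D3(BJ)/def2-SVP this step's barrier moves by -0.6 kcal/mol: from 81.0 kcal/mol to 80.4 kcal/mol. Eight of ten of the 37 steps of its class computed alike show a move between -1.5 kcal/mol and 0.0 kcal/mol, with a median of -0.8 kcal/mol: this step lies inside that span. What carries over to a next step computed alike is the barrier at B3LYP/def2-SVP plus the class's median, with an allowance of 0.8 kcal/mol, as an estimate of the barrier at B3LYP-D3(BJ)/def2-SVP: the sum lay that near in eight of ten or more of the steps counted. If nothing is added, this step's barrier at B3LYP/def2-SVP is 0.6 kcal/mol off the one at B3LYP-D3(BJ)/def2-SVP; once the median is added the distance is 0.2 kcal/mol (the sum: 80.2 kcal/mol): within the allowance. This step is one of the 37 steps counted.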